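`C/[C:7]([CH:3]=[CH2:4])=[CH:1]/[CH:5]=[CH:10]\[CH3:8]>>C[C:7](=[CH:3]/[CH3:4])/[CH:1]=[CH:5]\[CH:10]=[CH2:8]`

`Oc1ccc(/[C:7]([CH:3]=[CH2:4])=[CH:1]/[CH:5]=[CH:10]\[CH3:8])cc1>>Oc1ccc([C:7](=[CH:3]/[CH3:4])/[CH:1]=[CH:5]\[CH:10]=[CH2:8])cc1`

Read from left to right, both reactions drawn here are of one class: each is a [1,7]-sigmatropic hydrogen shift.

The single change between the two structures is the group on C7: a methyl group in the methyl member, a 4-hydroxyphenyl group in the 4-hydroxyphenyl member. This group is a benzene ring joined to C7 through one ring carbon, with a hydroxyl group para to that carbon. Each reactant is otherwise the same open chain of seven carbon atoms, running C4, C3, C7, C1, C5, C10, C8. Three conjugated double bonds lie along it, C3-C4, C1-C7 and C10-C5; C4 is a methylene end and C8 is a methyl end that carries H8. In both members H8-C8 breaks and H8-C4 forms. C8-C10 rises to a double bond. C5-C1 rises to a double bond. C7-C3 rises to a double bond. C10-C5 drops to a single bond. C1-C7 drops to a single bond. C3-C4 drops to a single bond. The changed group stands on a chain atom that forms no bond to H8, two bonds from C4 and four bonds from C8. Each product is an isomer of its reactant, a triene with a methyl end at C4, a methylene end at C8, and the group still on C7.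

Electronic energy and the gas phase hold for every barrier here; which barrier is the lower is said only for gaps over 1.0 kcal/mol; both members' barriers are counted from the reactant at its lowest located minimum; each structure is the one optimised at B3LYP-D3(BJ)/def2-SVP, whatever the level of its energy.

The barriers at B3LYP/def2-SVP are 26.6 kcal/mol for the methyl member and 23.8 kcal/mol for the 4-hydroxyphenyl member; the gap is 2.8 kcal/mol, and the lower barrier is the 4-hydroxyphenyl member's.

At B3LYP-D3(BJ)/def2-SVP, the methyl member has a barrier of 24.3 kcal/mol and the 4-hydroxyphenyl member one of 21.8 kcal/mol: the two lie 2.5 kcal/mol apart, and the 4-hydroxyphenyl member has the lower barrier.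

Going from B3LYP/def2-SVP to B3LYP-D3(BJ)/def2-SVP, the barrier of the methyl member moves by -2.3 kcal/mol, that of the 4-hydroxyphenyl member by -2.0 kcal/mol: the gap (the 4-hydroxyphenyl member's barrier less the methyl member's) goes from -2.8 kcal/mol to -2.5 kcal/mol and so moves by 0.3 kcal/mol.

Over 164 counted pairs, made of 66 reactions of this class, a gap moves by 0.3 kcal/mol in the median where a barrier moves by 2.3 kcal/mol (sizes alone), and by 0.5 kcal/mol or less in eight pairs of ten; of the 94 pairs whose gap is called at B3LYP/def2-SVP, the order is kept at B3LYP-D3(BJ)/def2-SVP by 88, turned round by 1 and too close to call for 5; this pair is among those counted.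

As for a further pair of this class, take the gap at B3LYP/def2-SVP as the estimate of the gap at B3LYP-D3(BJ)/def2-SVP, usually to within 0.5 kcal/mol; the barriers themselves move at least twice as far: 2.3 kcal/mol in the median against 0.3 kcal/mol; these numbers leave aside how near either level comes to the truth.

The gap of this pair moves by 0.3 kcal/mol, which lies within the 0.5 kcal/mol of eight in ten; and the order stands: the lower barrier is the 4-hydroxyphenyl member's at B3LYP/def2-SVP and at B3LYP-D3(BJ)/def2-SVP.

How often such an estimate holds was counted on some computed cases of the class; for further cases it may hold less often.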